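`c12C(=O)N(CCOc2ncnc1N)c1cc[c:5]([C@H:6]2[CH2:9][CH2:4][C@@H:8]([CH2:1][CH2:7]2)[CH2:2]NC(=O)C(C)C)[cH:3]c1`

A: The part that moves is the cyclohexane ring C8-C4-C9-C6-C7-C1 in this molecule: `c12C(=O)N(CCOc2ncnc1N)c1cc[c:5]([C@H:6]2[CH2:9][CH2:4][C@@H:8]([CH2:1][CH2:7]2)[CH2:2]NC(=O)C(C)C)[cH:3]c1`

B: The motion is a cyclohexane ring passing out of its chair. Its substituents sit on C8 and C6, at opposite ends of the ring. The ring atoms C4, C9, C7 and C1 are methylenes, with C4-C9 along one side and C1-C7 along the other. C8 carries the methylene C2, which bonds to the nitrogen of an isobutyramide. C6 carries C5, a carbon of a benzene ring, and the opposite carbon of that benzene ring bonds to the nitrogen of a lactam ring fused to an aminopyrimidine. The amide and the lactam lie outside the moving part.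

A: Start and end are drawn alike, with every bond in place. Where do the energies come from?

B: Both geometries and energies were obtained with OrbMol v2, which is a neural network potential.

A: Tell me the forecast first, the one made from the drawing alone.

B: The forecaster started from plain cyclohexane, taking the chair with both groups equatorial as a strain-free reference. It then asked how far the substituents shifted the parent values. With the groups trans across the ring, it judged that a twist-boat could keep both in roomy, roughly equatorial positions, free of any flagpole clash, and so it saw only a small penalty for the end form. On the way up, it reasoned, flattening torsions near C6 or C8 brought slight crowding between the aryl ring and hydrogens on C4, C9, C1 and C7, and the aryl group also had to adjust its rotation. The amide and the aryl ring lay too far apart to help the end form, so it ruled out any gas-phase hydrogen bond or stacking gain. It committed to a barrier slightly above that of the parent and an end form at about the parent's height.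

A: Now the calculation. What did the ring do?

B: The ring begins as a chair and ends as a twist-boat. In the chair, C2 on C8 is equatorial and C5 on C6 is equatorial. The ring's puckering amplitude goes from 0.57 Å in the chair to 0.59 Å in the transition state and to 0.77 Å in the twist-boat. The group joined through C6-C5 turns as well.

A: And the climb along the path?

B: The scale is gas-phase electronic energy, from the starting form. The path passes through a saddle point 11.7 kcal/mol above the start. The path was traced from a single initial conformer. The guess for the barrier, 10.8 kcal/mol, came out 0.9 kcal/mol too low.

A: And the end of the path?

B: The second minimum sits 5.8 kcal/mol above the first. That leaves 5.9 kcal/mol for the reverse step. On end minus start the forecaster named 6.0 kcal/mol, which is 0.2 kcal/mol too high.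

A: What reference stands behind these energies?

B: The potential was fitted to ωB97M-V with def2-TZVPD.

A: And past the twist-boat?

B: This is the first leg of a ring inversion; the way on to the other chair was not computed.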